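`COc1ccc([C:7]2=[CH:4][S:8][C@@H:2]2C)cc1>>COc1ccc(/[C:7]([CH:4]=[S:8])=[CH:2]\C)cc1`

`CCC(=O)[C:7]1=[CH:4][S:8][C@H:2]1C>>CCC(=O)/[C:7]([CH:4]=[S:8])=[CH:2]\C`

Each of the two reactions drawn here, read from left to right, is a four-electron ring opening of a 2H-thiete.

Same in both the 4-methoxyphenyl member and the propanoyl member: the reactant is a four-membered ring of one sulfur and three carbons, with one ring double bond. Going round the ring, S8 is bonded to C2 and C4, C4 is double-bonded to C7, and C7 is bonded to C2. C2 carries a methyl group and a hydrogen; C4 carries a hydrogen. The bond changes as drawn are shared too. S8-C2 breaks, and no new pair of atoms gets bonded. C4-C7 drops to a single bond. S8-C4 rises to a double bond. C7-C2 rises to a double bond. The one difference is the group on C7. In the 4-methoxyphenyl member, C7 bears a benzene ring with a methoxy group para to C7; in the propanoyl member, it bears the carbonyl carbon of a propanoyl group. That group stands directly on C7, which has a double bond on both sides of the arrow and is bonded to C2, one end of the breaking bond. Each member ends as an open-chain thioaldehyde: S8 is the sulfur on C4, and C7 carries its group and is double-bonded to C2, which still holds the methyl group.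

The numbers compared are electronic energies in the gas phase; the zero of both barriers is the reactant at its lowest located minimum; a gap is called only where it is larger than 1.0 kcal/mol; each structure is the one optimised at B3LYP-D3(BJ)/def2-SVP, whatever the level of its energy.

At B3LYP-D3(BJ)/def2-SVP the barrier is 22.3 kcal/mol for the 4-methoxyphenyl member and 20.3 kcal/mol for the propanoyl member; the propanoyl member's is the lower by 2.0 kcal/mol.

At B3LYP-D3(BJ)/def2-TZVP one finds a barrier of 22.1 kcal/mol for the 4-methoxyphenyl member and of 20.8 kcal/mol for the propanoyl member: the propanoyl member has the lower barrier, by 1.3 kcal/mol.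

Going from B3LYP-D3(BJ)/def2-SVP to B3LYP-D3(BJ)/def2-TZVP, the barrier of the 4-methoxyphenyl member moves by -0.2 kcal/mol, that of the propanoyl member by +0.5 kcal/mol; the gap between the two, counted as the propanoyl member's barrier less the 4-methoxyphenyl member's, changes from -2.0 kcal/mol to -1.3 kcal/mol, by 0.7 kcal/mol.

Across 114 counted pairs of 91 reactions in this class, barriers move by 0.2 kcal/mol in the median, gaps by 0.3 kcal/mol, each taken without its sign; in eight of ten pairs the gap moves by 0.6 kcal/mol at most; 72 of the pairs have a gap that is called at B3LYP-D3(BJ)/def2-SVP: at B3LYP-D3(BJ)/def2-TZVP the order is kept in 66 of these, turned round in none and too close to call in 6; this pair is among those counted.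

Where a further pair of the class comes in, what the gap is at B3LYP-D3(BJ)/def2-SVP serves as the estimate at B3LYP-D3(BJ)/def2-TZVP, and eight of ten stay within 0.6 kcal/mol of that; a barrier by itself moves by 0.2 kcal/mol in the median, no further than a gap (0.3 kcal/mol); how true either level is lies outside these numbers.

For this pair the gap's move is 0.7 kcal/mol: beyond the 0.6 kcal/mol that covers eight cases of ten; the propanoyl member has the lower barrier at B3LYP-D3(BJ)/def2-SVP and at B3LYP-D3(BJ)/def2-TZVP alike: the order holds.

How often such an estimate holds was counted on some computed cases of the class; for further cases it may hold less often.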